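Two bonds have to be made in `Clc1ccc([N:9]=[N+:3]=[N-:7])cc1.COC(=O)[C:6]#[N:8]>>COC(=O)[c:6]1[n:9](-c2ccc(Cl)cc2)[n:3][n:7][n:8]1`: N9-C6 and N7-N8. And which have to be broken? None, as drawn: C6 and N8 stay bonded to each other, and so do N3 and N7. Now look at what each molecule brings. The azide is a chain of three nitrogens, with N9 carrying the chlorophenyl ring at one end, N3 in the middle and N7 at the other end. The second molecule brings its cyano group, with C6 carrying the ester group and N8 at the end of the triple bond. Join the two ends and a ring closes. How many atoms does it hold? Five: one carbon and four nitrogens.

As drawn, from left to right, this step is a 1,3-dipolar cycloaddition of an organic azide to a cyano group.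

So here are the questions for today. How high is the barrier to this step? When somebody quotes "the barrier", is there one number to quote? And where does the step lead in energy? Any number needs its terms: unless the sentence names something else, read every energy as electronic energy at ωB97M-V/def2-TZVP on geometries from B3LYP-D3(BJ)/def2-SVP in the gas phase and every barrier as measured from the separated molecules.

How high, then? The calculation finds a barrier of 22.1 kcal/mol in electronic energy above the separated molecules at ωB97M-V/def2-TZVP//B3LYP-D3(BJ)/def2-SVP in the gas phase.

Is that the whole answer to the second question? Hold the structures fixed, and change only the level used for the energy. The barrier in electronic energy above the separated molecules in the gas phase, always with the saddle point and the minima on both sides as optimised at B3LYP-D3(BJ)/def2-SVP, comes to 17.5 kcal/mol at B3LYP-D3(BJ)/def2-SVP, 21.3 kcal/mol at B3LYP-D3(BJ)/def2-TZVP, 22.3 kcal/mol at ωB97X-D/6-311+G(d,p), 24.7 kcal/mol at ωB97X-D/def2-TZVP and 22.1 kcal/mol at ωB97M-V/def2-TZVP. That makes five numbers for one saddle point. What does each shift look like, counted against the level that made the geometries? From B3LYP-D3(BJ)/def2-SVP to B3LYP-D3(BJ)/def2-TZVP//B3LYP-D3(BJ)/def2-SVP the barrier, counted from the separated molecules, rises by 3.8 kcal/mol; both barriers are in electronic energy in the gas phase. Going on to the next level, from B3LYP-D3(BJ)/def2-SVP to ωB97X-D/6-311+G(d,p)//B3LYP-D3(BJ)/def2-SVP the barrier, counted from the separated molecules, rises by 4.8 kcal/mol; both barriers are in electronic energy in the gas phase. For the third, from B3LYP-D3(BJ)/def2-SVP to ωB97X-D/def2-TZVP//B3LYP-D3(BJ)/def2-SVP the barrier, counted from the separated molecules, rises by 7.2 kcal/mol; both barriers are in electronic energy in the gas phase.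

Now you can take up the final question: where does the step lead? The step has a reaction energy of -22.2 kcal/mol in electronic energy between the minima at the two ends of the path at B3LYP-D3(BJ)/def2-SVP in the gas phase. It also has a reaction energy of -26.1 kcal/mol in electronic energy between the minima at the two ends of the path at ωB97M-V/def2-TZVP//B3LYP-D3(BJ)/def2-SVP in the gas phase.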